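The forecaster thought of the drawing before anything else: which atoms of the two molecules would have to meet? The step as drawn is `O=Cc1ccc([C:9]#[N+:1][S-:7])cc1.Br[C:4]#[CH:8]>>O=Cc1ccc(-[c:9]2[n:1][s:7][c:4](Br)[cH:8]2)cc1`. As drawn, from left to right, this step is a 1,3-dipolar cycloaddition of a nitrile sulfide to an alkyne. Partner A is `O=Cc1ccc([C:9]#[N+:1][S-:7])cc1`, which bears N1, S7 and C9, and partner B is `[CH:8]#[C:4]Br`, which bears C4 and C8. In partner A the carbon C9 carries the aryl ring, the far position of that ring holds a formyl group, and the chain runs from C9 through N1 to S7. On the alkyne, C4 bears the bromine and C8 bears the hydrogen. The new bonds are C9-C8 and S7-C4. The product is a five-membered ring bearing the aryl group and the bromine.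

What has to be known next is how hard that closure should be. The forecaster reasoned that a high-energy, weakly stabilized partner A should react readily. It reasoned that the formyl group and the bromine would polarize the partners in complementary ways. The forecaster expected these features to keep the barrier down. How long should the two contacts be at the saddle point? The forecaster argued that sulfur would make a long bond in the product and that its partial bond would be stretched at the saddle point. The forecaster expected the carbon-carbon contact to be the shorter of the two. Where should the saddle point lie along the path? The forecaster reasoned that closing the ring would release a great deal of energy. The forecaster concluded that such a step with such long contacts should have an early saddle point.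

Now each of these questions goes to the calculation. What scale do its energies stand on? Barriers are counted from the separated molecules; unless something else is named they are given in electronic energy, in the gas phase, at ωB97M-V/def2-TZVP//B3LYP-D3(BJ)/def2-SVP. What does the whole step amount to? For the two sides the calculation gives a reaction energy in electronic energy between the separate, relaxed molecules of the two sides at ωB97M-V/def2-TZVP//B3LYP-D3(BJ)/def2-SVP in the gas phase that comes to -91.9 kcal/mol. What must be paid to bring the partners into shape? The electronic distortion energy of partner B at B3LYP-D3(BJ)/def2-SVP in the gas phase, 8.6 kcal/mol, is smaller than that of partner A, 11.6 kcal/mol. And what comes back from their contact? The 11.6 kcal/mol of electronic energy to distort partner A, the 8.6 kcal/mol of electronic energy to distort partner B and the electronic interaction energy of -12.1 kcal/mol between them add up to the barrier of 8.1 kcal/mol in electronic energy above the separated molecules at B3LYP-D3(BJ)/def2-SVP in the gas phase. Which pairing of frontier orbitals lies closer? The gap from the HOMO of partner B to the LUMO of partner A at B3LYP-D3(BJ)/def2-SVP, 4.5 eV, is smaller than the gap from the HOMO of partner A to the LUMO of partner B at B3LYP-D3(BJ)/def2-SVP, 6.1 eV. Which height is the one to compare with the forecast figure? It is a barrier of 11.8 kcal/mol in electronic energy above the separated molecules at ωB97M-V/def2-TZVP//B3LYP-D3(BJ)/def2-SVP in the gas phase. The blind forecast of 11.0 kcal/mol for the barrier in electronic energy above the separated molecules at ωB97M-V/def2-TZVP//B3LYP-D3(BJ)/def2-SVP in the gas phase lies 0.8 kcal/mol under the calculated value and counts as a hit.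

Is this a true saddle point on a single path? The optimised structure has a single imaginary frequency of 380i cm-1. The path runs in one stage. Two figures frame the carbon-carbon contact: a C9-C8 distance of 1.44 Å at the product end of the path and a C9-C8 distance of 2.32 Å at the transition state. The forecast of 2.25 Å for C9-C8 is 0.07 Å shorter than the calculated value and counts as a hit. For the sulfur end the optimised structures have an S7-C4 distance of 1.73 Å at the product end of the path and an S7-C4 distance of 2.78 Å at the transition state. The forecast of 2.55 Å for S7-C4 is 0.23 Å shorter than the calculated value. What does the imaginary mode do to these two contacts? C9-C8 makes up 68% of the stretching of the two forming bonds in the imaginary mode, and S7-C4 makes up 32% of the stretching of the two forming bonds in the imaginary mode.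

Distances leave two things open, and both need a definition. Bond orders are Wiberg bond orders in the IAO basis and charges are IAO charges, at B3LYP-D3(BJ)/def2-SVP. Does charge pass between the partners? Partner A has given up 0.07 e of charge at the transition state, and partner B has taken up 0.07 e of charge at the transition state. At the sulfur end the path shows S7 with a charge of -0.06 e at the reactant end of the path and then S7 with a charge of 0.07 e at the transition state. How far have the forming bonds come? The calculation assigns a bond order of 0.22 for C9-C8 and a bond order of 0.20 for S7-C4. C9-C8 has made 18% of its change in bond order, and S7-C4 has made 17% of its change in bond order. Their balance comes to a synchronicity of 0.98 at the transition state. The two forming bonds have made 17% of their change in bond order on average at the transition state. Concerning the position of the saddle point, the blind forecast that the transition state would be early holds: the saddle point is early.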